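The drawing reads `[Rh+2:4]<-1<-2<-3<-4(<-[c]5([c]1([c-]4([c]3([c]25C)C)C)C)C)(<-[n:1]1c([nH]c(=O)c2c(cc(C)nc12)C)-c1ccc(O)c([cH:6]1)OC)[O:2]C(=[O:3])C>>[Rh+2:4]<-1<-2<-3<-4<-5([c:6]6c(-c7[nH]c(c8c(cc(C)nc8[n:1]71)C)=O)ccc(c6OC)O)(<-[O:2]=C([OH:3])C)<-[c]1([c-]5(C)[c]2(C)[c]4(C)[c]31C)C`. Start at the far end, at the hydroxyl group on the benzene ring. The neighbouring carbon bears the methoxy group, and beside that carbon stands C6, which carries H6. The next ring carbon links to a fused heterocycle with a carbonyl group, a ring nitrogen bearing hydrogen, and methyl groups on its pyridine ring. N1 of that heterocycle reaches Rh4. The ligands of Rh4 at the start include pentamethylcyclopentadienyl and acetate. OrbMol v2 (a neural network potential) gave geometries and energies. The whole is a singly charged cation, taken without a counterion. The step is a carbon-hydrogen cleavage at rhodium in which a bound carboxylate takes the hydrogen. By the drawing, Rh4-C6 and H6-O3 form, and C6-H6 breaks. The start is the form with one arm of the carboxylate free, and the cost of getting there from the chelate is left out.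

A forecaster saw the kind of step, the drawing and a short note on the start, and no number. It reasoned that the metal began as a crowded, electron-poor cation, with O3 free as the internal base and the cost of opening the acetate not paid within the step. It pictured a concerted hydrogen shuttle closing a metallacycle through N1, the heterocyclic carbon, the aryl ipso carbon, C6 and Rh4. The main penalty, it judged, was geometric, as the methoxy group beside C6 pressed against the methyl-rich ring while the aryl turned into line with the chelate. Partly offsetting this, the neighbouring oxygen acidified the hydrogen on C6 and strengthened the new metal-aryl bond, and the cationic charge favoured electrophilic assistance, which led it to a moderate barrier. It weighed the lost carbon-hydrogen bond and anionic oxygen against a strong metal-aryl bond and neutral acetic acid held through its carbonyl oxygen, and crowding led it to call the product slightly uphill. At the saddle point it placed the hydrogen roughly midway in transfer, with C6-H6 clearly stretched and Rh4-C6 somewhat longer than its final value.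

OrbMol v2 aims to copy ωB97M-V/def2-TZVPD, and a small network trained at this level on similar steps corrected its electronic energies. Zero-point energy is missing from the electronic energies, while a hydrogen moves in this step. Barriers count from the starting form, as gas-phase electronic energy. The path crosses a saddle point 5.9 kcal/mol above the start. The barrier rests on one initial conformer. The second minimum sits 10.3 kcal/mol below the first, which leaves 16.2 kcal/mol for the reverse step. For the barrier the forecast was 16.0 kcal/mol, 10.1 kcal/mol too high. The forecast of 3.0 kcal/mol for the end minus the start ended up 13.3 kcal/mol too high. Rh4-C6 passes from 2.72 Å through 2.24 Å at the saddle to 2.04 Å. The forecast of 2.24 Å for Rh4-C6 in the transition structure met the computed value. In the reactant form C6-H6 is 1.09 Å, at the saddle point 1.31 Å. On C6-H6 at the saddle point the forecaster said 1.36 Å, which is 0.05 Å too long. H6-O3 goes from 1.34 Å in the transition structure to 0.98 Å in the product form. Rh4-O2 runs from 2.04 Å through 2.11 Å at the saddle point to 2.17 Å. The angle C6-H6-O3 measures 163° in the transition state. The angle N1-Rh4-C6 is 76° at the transition state and 78° in the product form. The angle O2-Rh4-C6 is 100° at the saddle point. Just this one step of the cycle was calculated.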